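`C/[C:4](=[N:3]\O)[C@H:8](N)[C:1]#N`

What has to happen to the bonds? N3-C1 forms and C8-C1 breaks, so the cyano carbon C1 leaves C8 and ends on the oxime nitrogen N3. In the reactant `C/[C:4](=[N:3]\O)[C@H:8](N)[C:1]#N` C4 is joined to N3 by a double bond and to C8 by a single bond. In the product `C/[C:4]([N:3](O)[C:1]#N)=[CH:8]\N` this is turned round: C4-N3 drops to a single bond and C8-C4 rises to a double bond. N3 keeps its hydroxyl group, C8 its amino group, C4 its methyl group. At the saddle point the reacting atoms C1, C8, C4 and N3 form a ring of four atoms.

A sceptic asks at once what a barrier for such a step is a barrier of. The saddle point and the minima on both sides were optimised at B3LYP-D3(BJ)/def2-SVP, and every other level is a single point on those structures. The convention has to be fixed next: energies are given in electronic energy at B3LYP-D3(BJ)/def2-SVP in the gas phase, unless something else is named, and a barrier is counted from the minimum at the reactant end of the path.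

How much of the barrier hangs on the dispersion term? Here, at B3LYP-D3(BJ)/def2-SVP, in electronic energy, the D3(BJ) dispersion term moves the barrier, counted from the minimum at the reactant end of the path, by 0.4 kcal/mol, which counts as about the same.

What does the step to another level and basis set do to the barrier? For M06-2X the reply is that in electronic energy in the gas phase, the change from B3LYP-D3(BJ)/def2-SVP to M06-2X/def2-TZVP//B3LYP-D3(BJ)/def2-SVP raises the barrier, counted from the minimum at the reactant end of the path, by 5.4 kcal/mol.

And for the third level, on the same structures? There, in electronic energy in the gas phase, the change from B3LYP-D3(BJ)/def2-SVP to ωB97M-V/def2-TZVP//B3LYP-D3(BJ)/def2-SVP raises the barrier, counted from the minimum at the reactant end of the path, by 5.5 kcal/mol.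

How high, then, is the barrier itself at each level? Level by level, the barrier in electronic energy above the minimum at the reactant end of the path in the gas phase, always with the saddle point and the minima on both sides as optimised at B3LYP-D3(BJ)/def2-SVP, comes to 63.0 kcal/mol at B3LYP-D3(BJ)/def2-SVP, 62.6 kcal/mol at B3LYP/def2-SVP, 68.3 kcal/mol at M06-2X/def2-TZVP and 68.4 kcal/mol at ωB97M-V/def2-TZVP.

Where does the product end lie against the reactant end? The geometry's own level yields a 15.1 kcal/mol reaction energy in electronic energy between the minima at the two ends of the path at B3LYP-D3(BJ)/def2-SVP in the gas phase. With the dispersion term left out, the calculation finds a 15.0 kcal/mol reaction energy in electronic energy between the minima at the two ends of the path at B3LYP/def2-SVP//B3LYP-D3(BJ)/def2-SVP in the gas phase. The next single point has an 18.2 kcal/mol reaction energy in electronic energy between the minima at the two ends of the path at M06-2X/def2-TZVP//B3LYP-D3(BJ)/def2-SVP in the gas phase. The remaining one comes out as a 19.9 kcal/mol reaction energy in electronic energy between the minima at the two ends of the path at ωB97M-V/def2-TZVP//B3LYP-D3(BJ)/def2-SVP in the gas phase.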